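I start with what is drawn. The diene `[CH2:8]=[C:4](C)[C:5](=[CH2:9])F` carries a methyl group on C4 and the group that varies on C5. Those two carbons stand in the middle of the chain. C4 holds the methylene end C8, and C5 holds the methylene end C9. The partner in every member is formaldehyde, `[CH2:6]=[O:1]`, with C6 double-bonded to O1.

I write out the reaction for the fluoro member: `C[C:4](=[CH2:8])[C:5](F)=[CH2:9].[CH2:6]=[O:1]>>C[C:4]1=[C:5](F)[CH2:9][O:1][CH2:6][CH2:8]1`. Two bonds form, C8-C6 and C9-O1. C6-O1 drops to a single bond. C8-C4 drops to a single bond, and C5-C9 drops to a single bond as well. C4-C5 rises to a double bond. The product `C[C:4]1=[C:5](F)[CH2:9][O:1][CH2:6][CH2:8]1` is a six-membered ring with one oxygen in it. O1 is joined to C9 and to C6 there, and C6 is joined to C8.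

Five members share this scheme, and only the group on C5 changes. The fluoro member starts from the diene drawn above. The methoxy member starts from `[CH2:8]=[C:4](C)[C:5](=[CH2:9])OC`, the methoxycarbonyl member from `[CH2:8]=[C:4](C)[C:5](=[CH2:9])C(=O)OC`, the chloro member from `[CH2:8]=[C:4](C)[C:5](=[CH2:9])Cl` and the ethyl member from `[CH2:8]=[C:4](C)[C:5](=[CH2:9])CC`. I sort them by the atom bound to C5. Fluoro and chloro put a halogen there. Methoxy puts an oxygen there. Methoxycarbonyl and ethyl put a carbon there, and in the methoxycarbonyl member that carbon carries two oxygens. C5 is bonded directly to C9, the atom that takes O1. C8 lies one atom further on, past C4. The methyl group on C4 stays the same in all five, and C6 and O1 carry nothing that varies.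

Which member should have the easiest climb? The forecaster reasoned that formaldehyde would be a poor partner. The forecaster pictured positive charge spreading over C4, C5 and C9. The forecaster mistook C5 for a seat of that charge, which in an allyl cation lies on the end carbons, here C4 and C9. On that mistaken premise, whatever steadied positive charge on C5 should lower the barrier, and whatever drew electrons from C5 should raise it. The forecaster judged the methoxy group the strongest donor, so the methoxy member should have the lowest barrier. The ethyl group should come next as a weak donor. Fluorine should pull electrons away yet give some back from its lone pairs. The fluoro member should come third, and the chloro member should come fourth. Chlorine was thought to be a poorer lone-pair donor than fluorine. The ester group was expected to withdraw electrons, and it should give the highest barrier of the five.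

I fix the ground rules for energies now. Unless something else is named, an energy here is an electronic energy at ωB97M-V/def2-TZVP on geometries from B3LYP-D3(BJ)/def2-SVP in the gas phase, and a barrier is counted from the separated molecules.

Now the barriers themselves: the blind forecast that the barriers would rise in the order the methoxy member, the ethyl member, the fluoro member, the chloro member and the methoxycarbonyl member does not hold: in rising order of the barrier in electronic energy above the separated molecules at ωB97M-V/def2-TZVP//B3LYP-D3(BJ)/def2-SVP in the gas phase: the methoxycarbonyl member, 17.8 kcal/mol; the chloro member, 22.3 kcal/mol, and the ethyl member, 22.3 kcal/mol, about the same; the fluoro member, 24.6 kcal/mol, and the methoxy member, 25.5 kcal/mol, about the same. Across the five members that comes to a range of 7.7 kcal/mol between the lowest and the highest value of the barrier in electronic energy above the separated molecules at ωB97M-V/def2-TZVP//B3LYP-D3(BJ)/def2-SVP in the gas phase in the series.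

What changes along with these barriers? I take one quantity at a time, and I begin with the reaction energies. In rising order of the reaction energy in electronic energy between the separate, relaxed molecules of the two sides at ωB97M-V/def2-TZVP//B3LYP-D3(BJ)/def2-SVP in the gas phase: the methoxycarbonyl member, -36.1 kcal/mol; the chloro member, -34.0 kcal/mol; the ethyl member, -32.5 kcal/mol; the fluoro member, -31.0 kcal/mol; the methoxy member, -27.4 kcal/mol. Does the reaction energy go along with the barrier here?

Among the five members, in every pair that differs in both, the lower barrier in electronic energy above the separated molecules at ωB97M-V/def2-TZVP//B3LYP-D3(BJ)/def2-SVP in the gas phase goes with the lower reaction energy between the separate, relaxed molecules of the two sides.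

Next, the distance C8-C6 at the transition state. In rising order of the length of C8-C6 at the transition state: the methoxy member, 1.92 Å; the fluoro member, 1.96 Å; the chloro member, 2.01 Å, and the ethyl member, 2.01 Å, about the same; the methoxycarbonyl member, 2.08 Å. Does that distance go along with the barrier?

Among the five members, in every pair that differs in both, the lower barrier in electronic energy above the separated molecules at ωB97M-V/def2-TZVP//B3LYP-D3(BJ)/def2-SVP in the gas phase goes with the longer C8-C6 distance at the transition state.

One more convention comes in here. The charges are IAO charges and the bond orders are of Wiberg's kind, in the IAO basis, at B3LYP-D3(BJ)/def2-SVP.

The atom to watch now is C9, the one that takes the oxygen. The calculation places -0.19 e on C9 at the transition state of the fluoro member and -0.22 e on C9 at the transition state of the methoxy member. Next stand -0.12 e on C9 at the transition state of the methoxycarbonyl member and -0.15 e on C9 at the transition state of the chloro member. Then comes -0.14 e on C9 at the transition state of the ethyl member. Does the charge on C9 go along with the barrier?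

Among the five members, in every pair that differs in both, the lower barrier in electronic energy above the separated molecules at ωB97M-V/def2-TZVP//B3LYP-D3(BJ)/def2-SVP in the gas phase goes with the less negative charge on C9 at the transition state; in one further pair the barrier differs though that charge does not.

Now the two forming bonds, one member at a time. I begin with the fluoro member. C8-C6 stands at 52% of its change in bond order at the transition state of the fluoro member, and C9-O1 stands at 31% of its change in bond order. C8-C6 is further along than C9-O1 at the transition state of the fluoro member.

The methoxy member is next. C8-C6 stands at 54% of its change in bond order at the transition state of the methoxy member, and C9-O1 stands at 30% of its change in bond order. At the transition state of the methoxy member, C9-O1 is less advanced than C8-C6.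

I move on to the ester. C8-C6 stands at 43% of its change in bond order at the transition state of the methoxycarbonyl member, and C9-O1 stands at 33% of its change in bond order.

Then the chloro member. C8-C6 stands at 48% of its change in bond order at the transition state of the chloro member, and C9-O1 stands at 33% of its change in bond order.

The ethyl member remains. C8-C6 stands at 48% of its change in bond order at the transition state of the ethyl member, and C9-O1 stands at 32% of its change in bond order. At the transition state of the ethyl member, C8-C6 is further along than C9-O1.

Finally, the place of each saddle point on the path. The transition state of the fluoro member is central, and the transition state of the methoxy member is central. The transition state of the methoxycarbonyl member is early. The transition state of the chloro member is central, and the transition state of the ethyl member is central.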